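Which bonds have to be made and broken in `O=c1o[cH:8][cH:5][cH:6][cH:4]1.c1ccc([CH:2]=[CH2:1])nc1>>O=C1O[C@H:8]2[CH:5]=[CH:6][C@@H:4]1[C@H:2](c1ccccn1)[CH2:1]2`, and what barrier does that step have?

The step drawn here, read from left to right, is a Diels-Alder reaction of a 2-pyrone with an alkene.

C4-C2 and C8-C1 have to be made, and no bond has to be broken outright. The diene is the pyrone `O=c1[cH:4][cH:6][cH:5][cH:8]o1`, a six-membered ring of five carbons and one oxygen. Its carbonyl carbon, which carries no label, stands between the ring oxygen and C4. C8 is bonded to that ring oxygen, and the chain C8, C5, C6, C4 closes the ring. Each of these four labelled carbons carries one hydrogen. Written with alternating bonds, the ring has double bonds at C8-C5 and C4-C6.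

The alkene is the vinylpyridine `[CH2:1]=[CH:2]c1ccccn1`. C1 is its methylene end. C2 carries one hydrogen and the pyridine ring, attached through the ring carbon next to nitrogen.

The drawing pairs C2, the end with the pyridine ring, with C4, and pairs C1 with C8. C2-C1 drops to a single bond, as do C8-C5 and C4-C6, while C6-C5 rises to a double bond.

The product is a bicycle with C8 and C4 as bridgeheads. Its new six-membered carbon ring runs through C4, C2, C1, C8, C5 and C6, and the ester link spans that ring. C8 now bears C1 and C4 bears C2, each with one hydrogen. C2 is a third stereocentre, and C1 is a methylene.

Both barriers are electronic energies in the gas phase, counted from the separated molecules, on geometries from B3LYP-D3(BJ)/def2-SVP.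

+0.2 kcal/mol: by so much this step's barrier moves from M06-2X/def2-TZVP, 16.6 kcal/mol, to ωB97M-V/def2-TZVP, 16.8 kcal/mol.

Its class, 180 steps computed alike, has a median of +0.1 kcal/mol for that change, with eight of ten from -0.3 kcal/mol to +0.4 kcal/mol: this step lies inside that span.

The class's median move is small, +0.1 kcal/mol, so it is the allowance that counts; for a next step computed alike expect the barrier at ωB97M-V/def2-TZVP within 0.4 kcal/mol of its barrier at M06-2X/def2-TZVP plus the class's median: the sum lay that near in eight of ten or more of the steps counted.

On this step itself the barrier at M06-2X/def2-TZVP lies 0.2 kcal/mol from the one at ωB97M-V/def2-TZVP; the median added brings it to 16.7 kcal/mol, 0.1 kcal/mol away: within the allowance.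

The 180 steps counted include this step.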